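`CC[C:7](C)=[N+:9]=[N-:3].C[C:5]#[C:2]C(F)F`

Start with C7-C5 and N3-C2: what has to happen to these two bonds in `CC[C:7](C)=[N+:9]=[N-:3].C[C:5]#[C:2]C(F)F>>CC[C@@:7]1(C)[N:9]=[N:3][C:2](C(F)F)=[C:5]1C`? Both have to form, and neither exists in the reactants. The step drawn here, read from left to right, is a 1,3-dipolar cycloaddition of a diazo compound to an alkyne. What does each molecule bring? The diazo compound offers a chain of three atoms, C7, N9 and N3, with the formal positive charge on N9 and the formal negative charge on N3. C7 carries a methyl group and an ethyl group, and it bears no hydrogen. The alkyne has its triple bond between C5 and C2; C5 carries a methyl group and C2 a difluoromethyl group. Which atom meets which? C7 bonds to C5, and the terminal nitrogen N3 bonds to C2. Does any bond break? None does: C7-N9 drops to a single bond, and C5-C2 drops from a triple to a double bond. What do you get? You get a neutral ring of five atoms with no formal charges, holding a nitrogen-nitrogen double bond and a carbon-carbon double bond, and C7 now bears four different groups as a stereocentre of one drawn configuration. Both barriers are electronic energies in the gas phase, counted from the complex of the two partners, on geometries from B3LYP-D3(BJ)/def2-SVP. This step's barrier is 17.5 kcal/mol at M06-2X/def2-TZVP and 15.9 kcal/mol at ωB97M-V/def2-TZVP: it moves by -1.6 kcal/mol. The class's own record, 54 steps computed alike: a median move of -1.5 kcal/mol, eight of ten from -2.1 kcal/mol to -1.1 kcal/mol: this step lies inside that span. For a next step computed alike expect the barrier at ωB97M-V/def2-TZVP within 0.6 kcal/mol of its barrier at M06-2X/def2-TZVP plus the class's median: the sum lay that near in eight of ten or more of the steps counted. With no median added, this step's two barriers, 17.5 kcal/mol and 15.9 kcal/mol, are 1.6 kcal/mol apart; once the median is added the distance is 0.1 kcal/mol (the sum: 16.0 kcal/mol): within the allowance. None of the 54 steps counted is this step.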